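Question: `C[C:6](N(O)C[CH:8](C)[NH2:2])=[O:5]>>[H]/[N:2]=[C:8](\C)CN(O)[CH:6](C)[OH:5]` Of the bonds that form or break, has the bond between the hydrogen and the carbon that bears the amino group come furthest at the transition state?

Answer: The reactant `C[C:6](N(O)C[CH:8](C)[NH2:2])=[O:5]` is an open chain with an acetyl group on a hydroxylated nitrogen and a primary amino group on a carbon that also bears a methyl group. The product `[H]/[N:2]=[C:8](\C)CN(O)[CH:6](C)[OH:5]` has an imine group and a new hydroxyl group. C6-H8 forms, O5-H2 forms, C8-H8 breaks, N2-H2 breaks.

Bond by bond, the Wiberg order (IAO basis, at B3LYP-D3(BJ)/def2-SVP) at the reactant end of the path, then at the transition state, then at the product end: C6-H8 0.00, 0.58, 0.91; O5-H2 0.03, 0.20, 0.76; C8-H8 0.92, 0.27, 0.00; N2-H2 0.89, 0.69, 0.11; C8-N2 1.03, 1.46, 1.91; C6-O5 1.67, 1.34, 1.02.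

H8 is the hydrogen on C8, the carbon of the chain that bears the amino group, and H2 is a hydrogen of that amino group, bound in the product to the former carbonyl oxygen O5; in the calculation, of the bonds that form or break, C8-H8, which breaks, has come furthest at the transition state, 71% of its change in bond order, and O5-H2, which forms, least, 23%. Over the bonds that form or break (C6-H8, O5-H2, C8-H8 and N2-H2), and not over those that only change their order, the synchronicity at the transition state comes to 0.69; at 1 all of them would have gone through the same share of their change in bond order.

Atom by atom, the IAO charge, at B3LYP-D3(BJ)/def2-SVP, in e at the reactant end of the path, the transition state, the product end: H8 0.07, -0.03, 0.06; C8 0.03, 0.19, 0.19; N2 -0.56, -0.40, -0.43; H2 0.25, 0.28, 0.33; O5 -0.49, -0.57, -0.55; C6 0.42, 0.30, 0.21.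

C6 is the carbonyl carbon of the acetyl group, joined to a methyl group and to the hydroxylated nitrogen, and it is the atom to which H8 is bound in the product; on the way to the transition state C6 and H8 have become more negative by 0.12 e and 0.10 e: the two largest such shifts among the named atoms. N2 is the nitrogen of the amino group and C8 its neighbour, the two atoms of the imine group in the product; here the two largest shifts toward positive charge among the named atoms on the way to the transition state are N2's and C8's: 0.16 e and 0.16 e. Reactant end of the path, transition state, product end: in that order, the sum of the Wiberg orders of the changing bonds that end at one atom: C6 (C6-H8 and C6-O5): 1.67, 1.92, 1.93, the transition state's neither the lowest nor the highest of the three by as much as 0.10; H8 (C6-H8 and C8-H8): 0.92, 0.85, 0.91, all three within 0.10 of each other; N2 (N2-H2 and C8-N2): 1.92, 2.15, 2.02, the transition state's the highest of the three; C8 (C8-H8 and C8-N2): 1.95, 1.73, 1.91, the transition state's the lowest of the three.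

For this exchange of H8 and H2, in which the reacting atoms form a ring of six atoms at the transition state, the calculation finds a barrier of 58.3 kcal/mol in electronic energy above the minimum at the reactant end of the path at ωB97M-V/def2-TZVP//B3LYP-D3(BJ)/def2-SVP in the gas phase.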